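`CC(C)O[CH2:3][CH2:6][O:7][C:4](C)=[O:2]`

H3-O2 forms, H3-C3 breaks and C6-O7 breaks in the reaction as drawn: `CC(C)O[CH2:3][CH2:6][O:7][C:4](C)=[O:2]>>C[C:4]([OH:2])=[O:7].CC(C)O[CH:3]=[CH2:6]`. As drawn, from left to right, this step is an ester pyrolysis (syn elimination of an acid from a carboxylic or carbonic ester). On the left stands one molecule, `CC(C)O[CH2:3][CH2:6][O:7][C:4](C)=[O:2]`, the acetate ester of a two-carbon chain with an isopropoxy group at its other end. The ester oxygen O7 is joined to C6 of that chain and to the carbonyl carbon C4, whose double-bonded oxygen is O2. C3, the neighbour of C6, bears H3, a further hydrogen and the isopropoxy oxygen. On the right stand two molecules: acetic acid, `C[C:4]([OH:2])=[O:7]`, and isopropyl vinyl ether, `CC(C)O[CH:3]=[CH2:6]`. With H3 on it, O2 is the hydroxyl oxygen of the acid; in the same step C4-O2 drops to a single bond. O7-C4 rises to a double bond, with O7 as the carbonyl oxygen of the acid. C3-C6 rises to a double bond, the vinyl unit of the ether, with C6 as its methylene end and C3 as the carbon bearing oxygen. Beyond these atoms, C4 carries a methyl group and C3 its isopropoxy group. At the transition state the reacting atoms form a ring of six atoms. Both reaction energies are taken between the separate, relaxed molecules of the two sides, the reactant side's energy being taken off the product side's; geometries, harmonic frequencies and energies are all computed at B3LYP-D3(BJ)/def2-SVP in the gas phase; the class is one in which one molecule becomes two; 298.15 K, every species an ideal gas at 1 atm. The correction of this step is -15.1 kcal/mol: its reaction energy is 15.7 kcal/mol in electronic energy and 0.6 kcal/mol in free energy. -12.6 kcal/mol is the entropy term by itself: splitting one molecule into two trades vibration for translation and rotation; the remaining -2.5 kcal/mol of the correction comes from zero-point energy and thermal enthalpy. Over all 8,144 computed steps in which one molecule becomes two, whatever their class, none larger than 24 non-hydrogen atoms, the corrections centre on a median of -15.1 kcal/mol, with four in five between -17.1 kcal/mol and -13.3 kcal/mol; so a step of no known class is estimated by its electronic reaction energy less 15.1 kcal/mol, with 2.0 kcal/mol as the margin. The margin is too narrow for some kinds of splitting, though, which take off about 18 kcal/mol. In this one class 226 steps are counted: median correction -14.9 kcal/mol, four fifths of them between -15.9 kcal/mol and -14.0 kcal/mol; the step told here stands inside that range. With the class known, take 14.9 kcal/mol off a further step's electronic reaction energy to get the one in free energy, with a margin of 1.0 kcal/mol, as far as that range reaches from the median; neither margin says how accurate a reaction energy is at this level: each measures the spread of the correction. On this step the rule by the count of molecules gives 0.6 kcal/mol, which is the computed value to the tenth. The class's rule, worked likewise: 15.7 kcal/mol less 14.9 kcal/mol gives 0.8 kcal/mol, 0.2 kcal/mol from the computed 0.6 kcal/mol, inside the class's margin of 1.0 kcal/mol; of the two the rule by the count of molecules lands nearer. This step's electronic reaction energy is better taken from ωB97M-V/def2-TZVP, which on the same geometries gives +12.6 kcal/mol. In free energy that makes -2.5 kcal/mol, which is downhill, not uphill.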